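`CO[C:2]1=[N:7][C@H:4](C2OCCO2)[CH2:3]1>>CO[C:2](/[N:7]=[CH:4]/C1OCCO1)=[CH2:3]`

`CO[C:2]1=[N:7][C@H:4](OC(C)(C)C)[CH2:3]1>>CO[C:2](/[N:7]=[CH:4]/OC(C)(C)C)=[CH2:3]`

Taken from left to right as drawn, the one reaction is a four-electron ring opening of a 1-azetine and so is the other.

The single change between the two structures is the group on C4: a 1,3-dioxolan-2-yl ring in the 1,3-dioxolan-2-yl member, a tert-butoxy group in the tert-butoxy member. The dioxolane ring is tied to C4 through the ring carbon between its two oxygens, the tert-butoxy group through an oxygen. On the left-hand side of each reaction stands a four-membered ring made up of C2, N7, C4 and C3, with a methoxy group on C2 and the ring double bond between C2 and N7. On the right-hand side stands an open chain: C3 is a terminal methylene on C2, and N7 bridges C2 and C4. The bond changes are the same in both reactions. C3-C4 breaks, which opens the ring. C2-N7 drops to a single bond. C3-C2 and N7-C4 each rise to a double bond. The changed group sits directly on an atom whose bonds change, C4, on both sides: on the left-hand side at one end of the bond that breaks, on the right-hand side on the carbon end of the new double bond to N7.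

Neither the kind of energy nor the medium changes: each number is an electronic reaction energy in the gas phase; two reaction energies within 1.0 kcal/mol of each other are too close to call; otherwise the more negative one is named as the lower; structures are not part of the comparison: reactants and products are those optimised at B3LYP-D3(BJ)/def2-SVP for both levels; a reaction energy is, for both members, the difference between the reactant and the product, each at its lowest located minimum, left-hand side subtracted from right-hand side.

Taken at M06-2X/def2-TZVP, the reaction energy is 7.0 kcal/mol in the 1,3-dioxolan-2-yl member's case and -6.3 kcal/mol in the tert-butoxy member's: a difference of 13.3 kcal/mol, and the tert-butoxy member lies lower.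

At ωB97M-V/def2-TZVP the 1,3-dioxolan-2-yl member shows a reaction energy of 9.1 kcal/mol, the tert-butoxy member one of -4.1 kcal/mol: a difference of 13.2 kcal/mol, and the tert-butoxy member lies lower.

The difference, the tert-butoxy member's reaction energy less the 1,3-dioxolan-2-yl member's, is what a formal exchange would cost or give: the tert-butoxy member's reaction forwards together with the 1,3-dioxolan-2-yl member's backwards.

Between M06-2X/def2-TZVP and ωB97M-V/def2-TZVP the shifts in reaction energy are +2.1 kcal/mol for the 1,3-dioxolan-2-yl member, +2.2 kcal/mol for the tert-butoxy member; the difference between the two changes by 0.1 kcal/mol, from -13.3 kcal/mol to -13.2 kcal/mol.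

For 399 pairs from 336 reactions of the class, a reaction energy shifts by 2.1 kcal/mol in the median, a difference by 0.2 kcal/mol (sizes only); eight in ten differences change by 0.6 kcal/mol at most; 296 pairs can be ranked at M06-2X/def2-TZVP, and at ωB97M-V/def2-TZVP the ranking is unchanged in 273, reversed in none and lost, as too close, in 23; that count includes this pair.

If the pair is a new one of this class, the difference at M06-2X/def2-TZVP is kept as the estimate at ωB97M-V/def2-TZVP, with 0.6 kcal/mol either way covering eight cases out of ten; the ranking is kept in 273 of 296 ranked pairs; the 0.2 kcal/mol of a difference compares with 2.1 kcal/mol for a reaction energy on its own: at least double; what is measured is the change of level, not the error of either level.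

This pair: a change of 0.1 kcal/mol in the difference, within the 0.6 kcal/mol that covers eight pairs in ten; the ranking is the same both times: the tert-butoxy member lies lower at M06-2X/def2-TZVP and at ωB97M-V/def2-TZVP.

How often such an estimate holds was counted on some computed cases of the class; for further cases it may hold less often.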